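`C[C:4]1=[CH:6][CH2:11][CH:8]=[C:10](Cc2ccccc2)[CH2:5]1`

The bonds H11-H5, H11-C11 and C5-H5 are the ones to watch in `C[C:4]1=[CH:6][CH2:11][CH:8]=[C:10](Cc2ccccc2)[CH2:5]1>>C[c:4]1[cH:6][cH:11][cH:8][c:10](Cc2ccccc2)[cH:5]1.[H][H]`. As drawn, from left to right, this step is a loss of dihydrogen from a cyclohexa-1,4-diene to an arene. Which of the three is new? H11-H5 forms, and it is the bond of the dihydrogen molecule `[H][H]`; H11-C11 and C5-H5 break. Where do those two hydrogens start? Look at the diene `C[C:4]1=[CH:6][CH2:11][CH:8]=[C:10](Cc2ccccc2)[CH2:5]1`: it is a six-membered carbon ring with two double bonds, C6-C4 and C10-C8, and two ring methylene carbons, C5 and C11, that stand opposite each other. H5 is on C5 and H11 is on C11. What are the neighbours of those carbons? C5 lies between C4, which bears the methyl group, and C10, which bears the benzyl group; C11 lies between C6 and C8, each with one hydrogen. What do you get on the other side? You get the arene `C[c:4]1[cH:6][cH:11][cH:8][c:10](Cc2ccccc2)[cH:5]1`, where C5 stands between the ring carbons with the methyl and benzyl groups. C11-C6, C11-C8, C4-C5 and C5-C10 gain double-bond character. The barriers told here are electronic energies, all at B3LYP-D3(BJ)/def2-SVP; every structure stays as optimised in the gas phase; a solvent model changes the energy alone; each barrier stands above the reactant at its lowest located minimum. This step's barrier is 46.8 kcal/mol in a conductor-like polarizable continuum model of acetonitrile and 47.1 kcal/mol in the SMD (solvation model based on density) continuum model of acetonitrile: a change of +0.3 kcal/mol. Taking the 117 counted steps of the class together, eight of ten shifts lie from +0.2 kcal/mol to +0.3 kcal/mol, around a median of +0.3 kcal/mol; this step, itself counted, lies at the upper edge of that span. Should a further step of the class come up, add 0.3 kcal/mol to its barrier in the conductor-like model of acetonitrile to estimate the one in the SMD model of acetonitrile, in most cases within 0.1 kcal/mol, the farthest that the span runs from its median; the margin is on the shift alone, not on how true either model is. For the step at hand, 46.8 kcal/mol plus 0.3 kcal/mol gives 47.1 kcal/mol, the very value computed in the SMD model of acetonitrile, to the tenth; without the 0.3 kcal/mol of the rule the gap is 0.3 kcal/mol.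

How often such an estimate holds was counted on some computed cases of the class; for further cases it may hold less often.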